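Start with the ring of atoms in which the bonds change, and read it off the reaction as drawn: `N#Cc1cccc([N:9]=[N+:2]=[N-:1])c1.C[C:3]([N+](=O)[O-])=[CH2:6]>>C[C@:3]1([N+](=O)[O-])[N:9](c2cccc(C#N)c2)[N:2]=[N:1][CH2:6]1`. As drawn, from left to right, this step is a 1,3-dipolar cycloaddition of an azide to an alkene. At the saddle point the reacting atoms N9, N2, N1, C6 and C3 form a ring of five atoms.

Which molecule brings which of those atoms? The azide, `N#Cc1cccc([N:9]=[N+:2]=[N-:1])c1`, brings a chain of three nitrogens: N9, N2 and N1. N9 is bonded to a benzene ring, N1 is the end of the chain, and as drawn N2 carries a positive formal charge and N1 a negative one. That benzene ring also bears a cyano group, and you can count one ring carbon between the carbon bearing the azide and the carbon bearing the cyano group. The alkene, `[CH2:6]=[C:3](C)[N+](=O)[O-]`, brings two carbons joined by the double bond C3-C6. C6 is a methylene end with two hydrogens. C3 bears a methyl group and a nitro group, and it has no hydrogen.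

What has to change? Two bonds form, and each joins one molecule to the other. N9-C3 is a new bond, between the nitrogen bearing the aryl ring and the carbon bearing the methyl and nitro groups. N1-C6 is a new bond, between the end of the nitrogen chain and the methylene end. C3-C6 drops to a single bond, and N9-N2 drops to a single bond. And N2-N1? It is drawn as a double bond on both sides of the arrow.

What is new in the product? You now have a ring made of N9, N2, N1, C6 and C3. C3 is a stereocentre bearing the methyl and nitro groups, N9 bears the aryl ring, and the formal charges on N2 and N1 are gone.

Counted from the separated molecules; in this class two molecules meet at the saddle point; all at B3LYP-D3(BJ)/def2-SVP, geometries and harmonic frequencies too, as ideal gases at 298.15 K and 1 atm each. The Gibbs free energy of activation is the electronic barrier plus the changes in zero-point energy and thermal enthalpy, plus the entropy term, which is minus the temperature times the change in entropy. This reaction's barrier: 11.0 kcal/mol in electronic energy, 25.4 kcal/mol in free energy; the correction is +14.4 kcal/mol. By itself the entropy term is +13.9 kcal/mol: two molecules that moved freely are one unit at the saddle point, and that motion is now vibration. Four in five of 470 counted reactions of the class show a correction from +12.9 kcal/mol to +15.1 kcal/mol, median +13.9 kcal/mol; here it lies inside that range. What to try on a further reaction of the class: add 13.9 kcal/mol, allow a margin of 1.2 kcal/mol; at least four cases in five stayed inside that. 11.0 kcal/mol plus 13.9 kcal/mol makes 24.9 kcal/mol; computed: 25.4 kcal/mol; the gap, 0.5 kcal/mol, lies inside the margin.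

How often such an estimate holds was counted on some computed cases of the class; for further cases it may hold less often.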